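The forecaster could see structures and little else: the two molecules, the bonds that change, the level and the medium. It could see no number of any calculation, no energy, no length, no charge. The step as drawn is `COc1ccc([C:5](=[O:8])[CH:1]=[C:4]=[O:2])cc1.CO[C:10]#[CH:3]>>COc1ccc(-[c:5]2[o:8][c:10](OC)[cH:3][c:4](=[O:2])[cH:1]2)cc1`.

As drawn, from left to right, this step is a [4+2] cycloaddition of an alpha-oxoketene with an alkyne to a 4H-pyran-4-one.

Partner A is `COc1ccc([C:5](=[O:8])[CH:1]=[C:4]=[O:2])cc1`, which bears C1, O2, C4, C5 and O8, and partner B is `[CH:3]#[C:10]OC`, which bears C3 and C10.

What can be read off these structures? Two bonds form, O8-C10 and C4-C3. The product as drawn holds a six-membered ring with one oxygen in it. In partner A, C4 is the central carbon of the ketene, bonded to O2 and C1. C5 carries O8 and the aryl ring. In partner B, the methoxy group is bonded to C10, and C3 is the terminal carbon.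

What should a reader of those structures make of them? The forecaster judged C4 to be strongly electrophilic. It reasoned that the methoxy group would make C3 the nucleophilic end of the triple bond. The forecaster concluded that C3 should approach C4 well ahead of O8 closing onto C10. It expected O8-C10 to be still long at the transition state. The forecaster reasoned that a very reactive ketene and a good alkyne donor should keep the barrier down. It expected the transition state to come early, before much reorganisation of the ring. It guessed one length for each forming bond and one height for the barrier.

What has to be established before anything else? A saddle point must exist between the two ends. The calculation locates one, with a single imaginary frequency of 252i cm-1.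

How far apart do C3 and C4 stand there? The optimised geometry has C4-C3 measuring 2.09 Å at the transition state. The forecast of 2.15 Å for C4-C3 is 0.06 Å longer than the calculated value and counts as a hit.

And O8 and C10? Here the computed structure has O8-C10 measuring 2.64 Å. The forecast of 2.65 Å for O8-C10 is 0.01 Å longer than the calculated value and counts as a hit.

Where do the two bonds end? The path ends with C4-C3 measuring 1.46 Å at the product end of the path and O8-C10 measuring 1.35 Å.

A length leaves open how much of each bond exists. By bond order is meant the Wiberg bond order in the IAO basis, by charge the IAO charge, at B3LYP-D3(BJ)/def2-SVP. How much bond stands between those atoms at the saddle point? The bond order of O8-C10 at the transition state, 0.03, is smaller than that of C4-C3, 0.31. As a share of the whole change, C4-C3 has made 28% of its change in bond order at the transition state, and O8-C10 has made 2% of its change in bond order. On average the two forming bonds stand at 15% of their change in bond order. For the pair, the calculation adds a synchronicity of 0.16 at the transition state. The blind forecast that the transition state would be early holds: the saddle point is early.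

What of the bonds around the forming ring? The same structure has a bond order of 1.16 for C5-C1 at the transition state, a bond order of 1.63 for O8-C5 and a bond order of 1.48 for C1-C4. The carbon-oxygen bond of the ketene and the triple bond carry a bond order of 1.93 for C4-O2 and a bond order of 2.40 for C10-C3.

In what sequence do the two new bonds change? Along the path C4-C3 changes before O8-C10, and along the path the bonds change in one stage. What makes up the motion across the saddle point? Of the stretching of the two forming bonds in the imaginary mode, C4-C3 makes up 95%, and of the stretching of the two forming bonds in the imaginary mode, O8-C10 makes up 5%.

Has any charge passed between the two molecules? Partner A has taken up 0.24 e of charge at the transition state, and partner B has given up 0.24 e of charge at the transition state. Atom by atom, each charge has to be set beside its starting value. The central ketene carbon shows a charge of 0.51 e on C4 at the reactant end of the path and a charge of 0.43 e on C4 at the transition state. The alkyne carbon bonded to the methoxy group shows a charge of 0.16 e on C10 at the reactant end of the path and a charge of 0.28 e on C10 at the transition state.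

That leaves the energies, and a convention has to be fixed for them: unless something else is named, an energy here is an electronic energy at ωB97M-V/def2-TZVP on geometries from B3LYP-D3(BJ)/def2-SVP in the gas phase, and a barrier is counted from the complex of the two partners. The step comes with a reaction energy of -63.7 kcal/mol in electronic energy between the minima at the two ends of the path at ωB97M-V/def2-TZVP//B3LYP-D3(BJ)/def2-SVP in the gas phase. What remains to be known is the climb itself, and it comes out as a 14.9 kcal/mol barrier in electronic energy above the complex of the two partners at ωB97M-V/def2-TZVP//B3LYP-D3(BJ)/def2-SVP in the gas phase. The blind forecast of 11.0 kcal/mol for the barrier in electronic energy above the complex of the two partners at ωB97M-V/def2-TZVP//B3LYP-D3(BJ)/def2-SVP in the gas phase lies 3.9 kcal/mol under the calculated value.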